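A hydroxyl group and three hydrogens sit on the carbon of methanol, and a methyl group sits on the nitrogen of the imine: that much stands on the left side of `[CH3:1][OH:6].COC(C/[CH:3]=[N:8]/C)OC>>[CH2:1]=[O:6].COC(C[CH2:3][NH:8]C)OC`. The step drawn here, read from left to right, is an uncatalysed transfer of two hydrogens from an alcohol to an imine.

What does the alcohol bring to the reacting atoms? In methanol, `[CH3:1][OH:6]`, the carbon C1 bears the named hydrogen H1, two unnamed hydrogens and the oxygen O6. O6 in turn bears the hydroxyl hydrogen H6. C1 has no carbon neighbour.

What stands around the imine's double bond? In `COC(C/[CH:3]=[N:8]/C)OC`, that double bond joins C3 to N8. N8 bears a methyl group. C3 bears one hydrogen and a methylene group, and the methylene leads on to an acetal carbon with two methoxy groups and one hydrogen. Neither reactant contains a ring.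

Which bonds change, and between which atoms? Two bonds break, both in methanol: H1-C1 and O6-H6. Two bonds form, both to atoms of the imine: H1-C3 and H6-N8. H1 thus passes from carbon to carbon, and H6 passes from oxygen to nitrogen. C1-O6 rises to a double bond, and C3-N8 drops to a single bond.

What is new in the products? Formaldehyde, `[CH2:1]=[O:6]`, has a carbon-oxygen double bond. The other product, `C[NH:8][CH2:3]CC(OC)OC`, is a secondary amine: C3 now bears two hydrogens, one of them the former H1, and N8 bears the former H6 beside its methyl group.

The geometries come from B3LYP-D3(BJ)/def2-SVP; the barriers, electronic energies in the gas phase, count from the separated molecules. Between B3LYP-D3(BJ)/def2-SVP and B3LYP-D3(BJ)/def2-TZVP this step's barrier moves by +5.6 kcal/mol: from 18.6 kcal/mol to 24.2 kcal/mol. Of its class 76 steps are computed alike: for them that move has a median of +5.8 kcal/mol, and eight of ten lie between +5.0 kcal/mol and +6.8 kcal/mol: this step lies inside that span. A next step of this class computed alike: its barrier at B3LYP-D3(BJ)/def2-SVP plus the class's median, give or take 1.0 kcal/mol, is what to expect at B3LYP-D3(BJ)/def2-TZVP: it held in eight of ten or more of these steps. For this step the sum is 24.4 kcal/mol and the barrier at B3LYP-D3(BJ)/def2-TZVP 24.2 kcal/mol: 0.2 kcal/mol apart, within the allowance; without the median added the miss is 5.6 kcal/mol; this step is itself among the 76 steps counted.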